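Start with the groups on the reacting atoms as drawn: `CN(C)c1ccc(C[S:5][O:4][CH2:2][C:7]#[CH:9])cc1>>CN(C)c1ccc(C[S@:5]([CH:9]=[C:7]=[CH2:2])=[O:4])cc1`.

The step drawn here, read from left to right, is a [2,3]-sigmatropic rearrangement of a propargylic sulfenate to an allenyl sulfoxide.

In the reactant, sulfur S5 carries a methylene group, and that methylene is attached to a benzene ring with a dimethylamino group in the para position. S5 has one further neighbour, O4, held by a single bond. O4 is bonded to C2, a methylene carbon with two hydrogens. C2 is attached to C7, the inner carbon of a terminal alkyne, and C7 bears no hydrogen. C9, the outer alkyne carbon, bears one hydrogen.

The new bond C9-S5 forms between the outer alkyne carbon and the sulfur. C2-O4 breaks, which parts the oxygen from the methylene carbon. O4-S5 rises to a double bond, and C7-C2 rises to a double bond. C9-C7 changes from a triple bond to a double bond. At the saddle point the reacting atoms S5, O4, C2, C7 and C9 form a ring of five atoms.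

What is new in the product is a sulfoxide and an allene. S5 now bears a double-bonded oxygen and the allene carbon C9, and it is drawn with a defined configuration. C9 bears one hydrogen and the sulfur, C7 is the central allene carbon, and C2 is the terminal methylene end.

In this class one molecule passes through the saddle point; its barriers here are measured from the reactant at its lowest located minimum, at B3LYP-D3(BJ)/def2-SVP, gas phase, on that level's own geometries and harmonic frequencies.

To the electronic barrier is added the change in zero-point energy, the energy that a molecule's vibrations keep even at absolute zero.

A correction of -1.1 kcal/mol leads from this step's barrier of 20.9 kcal/mol in electronic energy to 19.8 kcal/mol with zero-point energy.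

The class is counted over 72 steps: their median correction is -1.5 kcal/mol, and four in five of them fall between -1.8 kcal/mol and -1.3 kcal/mol; the step told here lies over that range.

On a further step of the class take 1.5 kcal/mol off the electronic barrier and keep a margin of 0.3 kcal/mol: that held in at least four of five counted steps.

Tried on this step: 20.9 kcal/mol with 1.5 kcal/mol taken off comes to 19.4 kcal/mol; the calculation gives 19.8 kcal/mol: 0.4 kcal/mol off, outside the margin.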